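`C=[C:9]1NC(=O)[CH:2]1/[N:1]=[N:6]/C`

The step as drawn, with a methyl group on N6, an exocyclic methylene group on C9 and the ring carbonyl carbon next to C2: `C=[C:9]1NC(=O)[CH:2]1/[N:1]=[N:6]/C>>C=[C:9]1NC(=O)[CH:2]=[N:1][N:6]1C`. The steps of one class all share one pattern of changing bonds between the same elements; in this step a carbon-nitrogen bond forms, a carbon-carbon bond breaks, a carbon-nitrogen single bond becomes a double bond and a nitrogen-nitrogen double bond becomes a single bond; the members are steps that start from one molecule, taken from a public data set and computed anew. Membership goes by the changing bonds and by which of them share an atom, not by what else the molecule bears; the largest member has 10 non-hydrogen atoms.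

The reactant is a four-membered lactam: C2, C9, the ring nitrogen with its hydrogen and the carbonyl carbon make up the ring. C9 carries the methylene group and is bonded to the ring nitrogen and to C2. C2 carries one hydrogen and, outside the ring, the azo group: N1 is bonded to C2 and doubly bonded to N6, and N6 ends in the methyl group. N1 has no hydrogen and no substituent, and neither does N6 beyond that methyl group. Read as a chain, the reacting atoms run C9, C2, N1, N6, with C9 and N6 at the two ends and unbonded in the reactant.

N6-C9 forms and C9-C2 breaks, which moves C9 from C2 onto N6. C2-N1 rises to a double bond and N6-N1 drops to a single bond. At the saddle point C9, C2, N1 and N6 form a ring of four atoms.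

The product is an isomer with a new six-membered ring that takes in both nitrogens of the old azo group. C2 now bears its hydrogen, the carbonyl carbon and the double bond to N1, while N6 bears the methyl group, N1 and C9.

The two barriers are taken from the minimum at the reactant end of the path; one level serves throughout, B3LYP-D3(BJ)/def2-SVP, for geometries and harmonic frequencies too; free energies are for an ideal gas at 1 atm, 298.15 K; in this class one molecule passes through the saddle point. To the electronic barrier are added the changes in zero-point energy and thermal enthalpy and the entropy term, which is minus the temperature times the change in entropy. In free energy the barrier of this step reads 49.6 kcal/mol, in electronic energy 50.5 kcal/mol: they differ by the correction, -0.9 kcal/mol. 31 steps counted for the class: a median correction of -1.6 kcal/mol, four in five between -2.7 kcal/mol and -0.6 kcal/mol; this step's correction lies inside that range. A margin of 1.1 kcal/mol around the electronic barrier less 1.6 kcal/mol took in at least four in five of these steps: keep it for a further step. Tried on this step: 50.5 kcal/mol with 1.6 kcal/mol taken off comes to 48.9 kcal/mol; the calculation gives 49.6 kcal/mol: 0.7 kcal/mol off, inside the margin.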